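Question: how high are the barriers for the two orientations in which `CC(=O)C(C)=[N+]=[N-]` can add across `CC#CCCC`, and what do their transition states show?

Start from the atoms as drawn in `CC(=O)[C:2](C)=[N+:7]=[N-:3]` and `CCC[C:4]#[C:9]C`. In the diazo compound, C2 carries a methyl group and an acetyl group and is doubly bonded to N7. N7 bears the formal positive charge and is doubly bonded to the terminal atom N3, which bears the formal negative charge and carries no substituent. In the alkyne, C4 bears a propyl chain and C9 bears a methyl group, and the two are joined by the triple bond. Either alkyne carbon can meet either end of the diazo unit, so two products can be drawn, each with a ring of five atoms.

Path 1 leads to `CCC[C:4]1=[C:9](C)[C@:2](C)(C(C)=O)[N:7]=[N:3]1`: C2-C9 forms and N3-C4 forms. Path 2 leads to `CCC[C:4]1=[C:9](C)[N:3]=[N:7][C@:2]1(C)C(C)=O`: C2-C4 forms and N3-C9 forms. On both paths C2-N7 drops to a single bond. The triple bond of the alkyne ends up as the double bond of the ring. The paths differ in the alkyne carbon that comes to stand next to C2: C9 with its methyl group on path 1, C4 with its propyl chain on path 2.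

From these structures the forecaster reasoned that C2 would be the nucleophilic end of the diazo unit and N3 the electrophilic end. It reasoned that C2 would be the most encumbered reacting atom and that N3 would be open. The forecaster expected that on path 2 the acetyl and methyl groups on C2 would press against the propyl chain. That contact should raise the barrier of path 2. The forecaster thought that C4 would be slightly the richer alkyne carbon and that N3 would prefer it. The poorer carbon C9 should then suit C2. The forecaster expected that path 1 would have the lower barrier.

Unless the sentence names something else, read every energy as electronic energy at ωB97M-V/def2-TZVP on geometries from B3LYP-D3(BJ)/def2-SVP in the gas phase and every barrier as measured from the separated molecules. On the two barriers, the blind forecast that path 1 would have the lower barrier does not hold: the barrier in electronic energy above the separated molecules at ωB97M-V/def2-TZVP//B3LYP-D3(BJ)/def2-SVP in the gas phase on path 2, 18.1 kcal/mol, and that on path 1, 18.5 kcal/mol, are about the same. For the gap, the barrier in electronic energy above the separated molecules at ωB97M-V/def2-TZVP//B3LYP-D3(BJ)/def2-SVP in the gas phase of path 1 and that of path 2 lie 0.4 kcal/mol apart, which counts as about the same. Path 2 and path 1 lie too close to name a winner.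

Next come the transition states themselves. Both have the reacting atoms in a ring of five atoms, and both are s-trans: the oxygen of the non-reacting carbonyl group on C2 stands on the side of its bond to C2 away from the double bond C2-N7. For the question of how far each new bond has come, by bond order is meant the Wiberg bond order in the IAO basis, by charge the IAO charge, at B3LYP-D3(BJ)/def2-SVP. On the position along the path, the transition state is early in both paths. Turning to the forming bonds, at the transition state of path 1, N3-C4 and C2-C9 are about equally far along; likewise, at the transition state of path 2, C2-C4 and N3-C9 are about equally far along. The two paths are about the same in the mean share of their change in bond order that the two forming bonds have made, the charge on C2, the charge on N3 and the synchronicity, all at the transition state.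

On the alkyne carbons, path 1 shows C9 with a charge of -0.07 e at the transition state of path 1 and C4 with a charge of -0.07 e. Path 2 shows C4 with a charge of -0.08 e at the transition state of path 2 and C9 with a charge of -0.07 e.

Now the products: the reaction energy in electronic energy between the separate, relaxed molecules of the two sides at ωB97M-V/def2-TZVP//B3LYP-D3(BJ)/def2-SVP in the gas phase on path 2, -50.3 kcal/mol, and that on path 1, -51.0 kcal/mol, are about the same. A second pair of barriers comes from the method of the geometries: the barrier in electronic energy above the separated molecules at B3LYP-D3(BJ)/def2-SVP in the gas phase on path 2, 14.3 kcal/mol, and that on path 1, 14.8 kcal/mol, are about the same.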